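A: Start with the drawing, `[H]/N=[C:5](\C)[O:2]/[C:3](C)=[CH:8]/N`. C5 carries a methyl group and an imine nitrogen, and it hangs on O2. O2 sits on C3, which bears a methyl group and is doubly bonded to C8. C8 carries a hydrogen and an amino group.

B: And the product?

A: `[H]/N=[C:5](\C)[CH:8](N)[C:3](C)=[O:2]`. C5-C8 forms and C5-O2 breaks. C3-O2 rises to a double bond, and C3-C8 drops to a single bond. The imidoyl carbon moves from oxygen to carbon, and the reacting atoms form a ring of four atoms at the transition state.

B: What would one expect from the structures alone?

A: A forecaster who saw no numbers mistakenly reasoned that the amino group should make C8 a nucleophile, when that group in fact donates to the far alkene carbon, C3. It thought that the imine carbon could take up electron density. The forecaster pictured an attack of C8 on C5, and it expected the oxygen to leave only afterwards. C5-C8 was expected to change before C5-O2, and the path was expected to run in two stages. The guess for the place of the transition state was central. The forecaster argued that the small ring and poor overlap should keep the climb costly, and it thought that the substituents would ease it.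

B: Then conventions before any numbers.

A: For the energies, unless something else is named, an energy here is an electronic energy at B3LYP-D3(BJ)/def2-SVP in the gas phase, and a barrier is counted from the minimum at the reactant end of the path. For the bonds, charges are IAO charges and bond orders are Wiberg bond orders in the IAO basis.

B: How high is the top of the path?

A: The calculation finds a 55.2 kcal/mol barrier in electronic energy above the minimum at the reactant end of the path at B3LYP-D3(BJ)/def2-SVP in the gas phase. A single point on the same geometry yields a 56.8 kcal/mol barrier in electronic energy above the minimum at the reactant end of the path at ωB97M-V/def2-TZVP//B3LYP-D3(BJ)/def2-SVP in the gas phase.

B: And against the blind value?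

A: On the height, the blind forecast of 36.0 kcal/mol for the barrier in electronic energy above the minimum at the reactant end of the path at B3LYP-D3(BJ)/def2-SVP in the gas phase lies 19.2 kcal/mol under the calculated value.

B: Where on the path does the top lie?

A: The transition state comes at 45% of the stretch of the path in which the bonds change. The blind forecast that the transition state would be central holds: judged by how far the bond changes have come, the transition state is central.

B: Show me C5 between its two partners close to there. I want both distances from C5, to C8 and to O2.

A: 49% into the stretch of the path in which the bonds change, the electronic energy at B3LYP-D3(BJ)/def2-SVP in the gas phase stands at 54.5 kcal/mol above the minimum at the reactant end of the path; C5-C8 is 2.05 Å long (bond order 0.46), C5-O2 is 1.83 Å long (0.41).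

B: When does each of the two bonds pass the midpoint of its own change?

A: C5-O2 reaches half of its change at 43% of the stretch of the path in which the bonds change, and C5-C8 reaches half of its change at 51% of that stretch.

B: Does that fix a sequence?

A: As for which goes first, the blind forecast that C5-C8 would change before C5-O2 along the path has the numbers leaning against it: they put C5-O2 ahead, though not by enough on every measure for a firm call.

B: And the profile itself, does it show separate phases?

A: Concerning the course of the path: the forecast that the path would run in two stages does not hold: the path has a single stage.

B: Then go to the product end. What I want to see is where O2 stands relative to C5, and what the contact from C5 to C8 looks like.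

A: 98% into the stretch of the path in which the bonds change, the electronic energy at B3LYP-D3(BJ)/def2-SVP in the gas phase stands at 15.6 kcal/mol above the minimum at the reactant end of the path; C5-C8 is 1.69 Å long (bond order 0.86), C5-O2 is 2.24 Å long (0.05).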